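Groups around the reacting atoms first, reading the drawn reaction `O(c1cc(OC[CH:1]=[CH2:3])[c:5]c(c1)OCc1cccc(c1)Cl)Cc1cccc(Cl)c1>>c1ccc(Cl)cc1COc1cc2OC[C@@H:1]([CH2:3])[c:5]2c(OCc2cc(ccc2)Cl)c1`. C5 is the ring carbon with the open valence. One neighbour of C5 carries the allyloxy group and the other carries a chlorobenzyloxy group. A second chlorobenzyloxy group sits para to C5. C1 is the internal alkene carbon, bonded to the methylene next to the ether oxygen, and C3 is the terminal methylene. This is a five-membered ring closure by an aryl radical onto an allyl group. C1-C5 forms, and C3-C1 turns into a single bond. In the product C3 is an exocyclic methylene with the open valence.

From the structures, the forecaster reasoned that an aryl radical is very reactive and that the new bond to an aromatic carbon is strong. The step should therefore be strongly exothermic, and the barrier should be small. The forecaster judged that the short tether would add a limited cost. Freezing the allyl chain should cost some entropy as well. An early transition state should leave the forming bond long, and the tether should hold that separation near the one for aryl radical additions to alkenes.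

The transition state has C1-C5 of length 2.37 Å at the saddle. The forecast of 2.33 Å for C1-C5 proved 0.04 Å too short. For the alkene bond, the optimised structures have C3-C1 at 1.32 Å in the path's first minimum, C3-C1 at 1.34 Å at the transition state and C3-C1 at 1.48 Å at the path's end. The new ring bond comes out as C1-C5 at 1.52 Å at the path's product end.

How high is the barrier? The scale is gas-phase free energy (298 K, 1 atm, low modes after Grimme), from the reactant-side minimum. The energies and structures were computed with the neural network potential OrbMol v2. This step has a barrier of 1.8 kcal/mol. The blind guess of 6.5 kcal/mol for the barrier came out 4.7 kcal/mol too high. As for where the step finishes, the calculation shows a -36.2 kcal/mol reaction energy between the path's two minima. The path was traced from a single starting conformer. The potential was fitted to ωB97M-V with def2-TZVPD.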